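Exam question: which bonds change in `O=[C:7]([CH:2]=[N+:9]=[N-:5])[CH2:6]Cc1ccccc1Cl>>[N:5]#[N:9].O=[C:7]=[CH:2][CH2:6]Cc1ccccc1Cl`, how high is the barrier of this step, and what margin does a further reaction of its class need? The reacting carbon C2 carries one hydrogen and the diazo group, whose inner nitrogen N9 bears the formal positive charge and whose terminal nitrogen N5 bears the formal negative charge. Next to C2 stands the carbonyl carbon C7, which has its doubly bonded oxygen and the methylene carbon C6 as its other neighbours. C6 is joined to one further methylene group, which carries the benzene ring. That ring has six carbons, and a chlorine atom stands on the ring carbon next to the one that bears the chain. The step drawn here, read from left to right, is a Wolff rearrangement.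

One molecule stands on the left, and two stand on the right: dinitrogen and a ketene. Two bonds break, one bond forms, and two further bonds change their order, all in the same step. C2-N9 breaks, and the two nitrogens N9 and N5 leave as a separate molecule. The double bond N9-N5 of the reactant rises to a triple bond. C6-C7 breaks and C6-C2 forms: C6, bonded to C7 in the reactant, is bonded to C2 in the product, and it keeps the chain and the benzene ring. C7-C2 rises to a double bond. The chlorine atom, the benzene ring and the unlabelled methylene group keep all their bonds as drawn, and both formal charges of the diazo group are gone from the right-hand side. New in the organic product is the ketene unit: C7 now bears its oxygen and a double bond to C2, and C2 bears its hydrogen and the chain through C6.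

Counted from the reactant at its lowest located minimum; in this class one molecule passes through the saddle point; all at B3LYP-D3(BJ)/def2-SVP, geometries and harmonic frequencies too, as an ideal gas at 298.15 K and 1 atm. Added here are the changes in zero-point energy and thermal enthalpy and the entropy term, which is minus the temperature times the change in entropy. 45.2 kcal/mol in electronic energy, 40.1 kcal/mol in free energy: a correction of -5.1 kcal/mol. By itself the entropy term is -2.2 kcal/mol: on one molecule's way to the saddle point, translation and nearly all rotation stay as they were. 104 reactions of the class are counted: their median correction is -4.9 kcal/mol, and four of five run from -5.6 kcal/mol to -3.6 kcal/mol; here it lies inside that range. A margin of 1.3 kcal/mol around the electronic barrier less 4.9 kcal/mol took in at least four in five of these reactions: keep it for a further reaction. Here: 45.2 kcal/mol less 4.9 kcal/mol leaves 40.3 kcal/mol, against 40.1 kcal/mol computed: 0.2 kcal/mol apart, inside the margin. On the same geometries the more reliable ωB97M-V/def2-TZVP gives this step an electronic barrier of 34.8 kcal/mol.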